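`O=c1o[cH:3][cH:2][cH:9][cH:6]1.CO/[CH:7]=[CH:1]/[N+](=O)[O-]>>CO[C@H:7]1[C@@H:6]2C(=O)O[C@@H:3]([CH:2]=[CH:9]2)[C@@H:1]1[N+](=O)[O-]`

`O=c1o[cH:3][cH:2][cH:9][cH:6]1.CC/[CH:7]=[CH:1]/[N+](=O)[O-]>>CC[C@H:7]1[C@@H:6]2C(=O)O[C@@H:3]([CH:2]=[CH:9]2)[C@@H:1]1[N+](=O)[O-]`

One class holds both reactions shown: taken from left to right as drawn, either one is a Diels-Alder reaction of a 2-pyrone with an alkene.

Same in both: the left-hand side is the pyrone ring plus one alkene, C7 double-bonded to C1, with a nitro group on C1. The right-hand side is a single bicyclic molecule. In it, C3 and C6 are the bridgeheads, linked by three bridges: the ring oxygen with the carbonyl carbon, C2 with C9, and C1 with C7.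

New on the right, for both members: C6-C7 forms and C3-C1 forms. No bond is cut outright. C7-C1 drops to a single bond, C2-C3 drops to a single bond, and C6-C9 drops to a single bond. C9-C2 rises to a double bond.

The changed group: the methoxy member has a methoxy group on C7, joined through its oxygen, and the ethyl member has an ethyl group on C7, joined through its methylene carbon. So the group sits directly on an atom whose bonds change. On the left, C7 is an alkene carbon with C1 as its neighbour. On the right, C7 is a ring carbon in a bridge, bonded to C6 and C1, which puts the group next to both of those atoms. C3 is further off, reached through C1.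

The same structures, those optimised at B3LYP-D3(BJ)/def2-SVP, are used at both levels; lower means further towards the negative; at 1.0 kcal/mol or less apart, two reaction energies are too close to call; either member's reaction energy is a difference between the separate, relaxed molecules of the two sides: right-hand side less left-hand side; the four reaction energies are electronic energies, computed for the gas phase.

The methoxy member's reaction energy at B3LYP-D3(BJ)/def2-SVP amounts to -18.5 kcal/mol, the ethyl member's to -24.1 kcal/mol: a difference of 5.6 kcal/mol, and the ethyl member lies lower.

At B3LYP-D3(BJ)/def2-TZVP the reaction energy of the methoxy member is -11.2 kcal/mol and that of the ethyl member -16.6 kcal/mol, so that the ethyl member lies 5.4 kcal/mol lower.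

The ethyl member's reaction energy less the methoxy member's equals the energy of an exchange on paper, in which the ethyl member's reaction runs forwards and the methoxy member's backwards.

The shifts from B3LYP-D3(BJ)/def2-SVP to B3LYP-D3(BJ)/def2-TZVP are +7.3 kcal/mol (the methoxy member) and +7.5 kcal/mol (the ethyl member); the difference between the two changes by 0.2 kcal/mol, from -5.6 kcal/mol to -5.4 kcal/mol.

The count for this class covers 168 pairs built from 123 reactions: this change of level shifts a reaction energy by 6.5 kcal/mol and the difference within a pair by 0.4 kcal/mol, median sizes; in eight pairs out of ten the difference changes by at most 0.8 kcal/mol; 118 pairs can be ranked at B3LYP-D3(BJ)/def2-SVP, and at B3LYP-D3(BJ)/def2-TZVP the ranking is unchanged in 109, reversed in none and lost, as too close, in 9; this pair was itself counted for the class.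

In the case of one more pair from this class, the difference at B3LYP-D3(BJ)/def2-TZVP can be put equal to the one at B3LYP-D3(BJ)/def2-SVP, a rule that is off by 0.8 kcal/mol or less eight times out of ten; the lower member stays the lower in 109 of 118 pairs that can be ranked; a difference changes by 0.4 kcal/mol in the median, a reaction energy on its own shifts by 6.5 kcal/mol: at least twice as much; the 0.8 kcal/mol reflects how the differences scatter, not how accurate either level is.

Held against that rule, this pair's difference changes by 0.2 kcal/mol, within the rule's 0.8 kcal/mol; at B3LYP-D3(BJ)/def2-SVP as at B3LYP-D3(BJ)/def2-TZVP, the lower reaction energy belongs to the ethyl member.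

How often such an estimate holds was counted on some computed cases of the class; for further cases it may hold less often.

B3LYP-D3(BJ)/def2-TZVP puts the reaction energies too high: on the same geometries ωB97M-V/def2-TZVP gives -24.7 kcal/mol for the methoxy member and -29.1 kcal/mol for the ethyl member.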